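The forecaster could see the structures, the bonds that change, the level and the medium. It could see no number from the calculation. I begin where it began, with the step as drawn: `C[C:6](=O)[C@@:2]1(C)[CH:3]=[CH:7][C:9](c2ccccc2F)=[CH:4]1>>C[C:6](=O)[C@@H:3]1[C:2](C)=[CH:4][C:9](c2ccccc2F)=[CH:7]1`.

The step drawn here, read from left to right, is a [1,5]-sigmatropic shift of an acyl group around a cyclopentadiene ring.

I read the drawing. The ring has five carbons. C2 carries a methyl group and the acetyl group, whose carbonyl carbon is C6. C3 carries a hydrogen. C9 carries the fluorophenyl group. C6-C2 breaks. C6-C3 forms. C2-C4 rises to a double bond, and so does C7-C9. C3-C7 drops to a single bond, and so does C9-C4.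

Now the forecaster's line of thought. The forecaster reasoned that an acyl group would migrate easily around such a ring. It reasoned that the carbonyl carbon could take electron density into its carbon-oxygen antibonding orbital, and that this would ease the bridged geometry. It thought the methyl group on C2 would weaken C6-C2 and help the acetyl group leave. The forecaster inferred a free energy barrier from that ease and that push. It pictured C6 bridging C2 and C3. The forecaster reasoned that both partial bonds should have the same electronic makeup, so the saddle point should be nearly symmetric. It expected C6-C2 to be slightly the longer of the two. It concluded that the position would be central.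

I turn to the calculation and take one bond at a time. I start with the bond that breaks. The optimised reactant has C6-C2 at 1.56 Å at the reactant end of the path. The saddle point has C6-C2 at 1.94 Å at the transition state; the forecast of 2.15 Å for C6-C2 was 0.21 Å too long.

Next, the bond that forms. The same structure holds C6-C3 at 1.93 Å. The forecast of 2.10 Å for C6-C3 was 0.17 Å too long. The optimised product has C6-C3 at 1.54 Å at the product end of the path.

Lengths are settled, so I move to bond orders. The charges are IAO charges and the bond orders are of Wiberg's kind, in the IAO basis, at B3LYP-D3(BJ)/def2-SVP. The saddle point carries a bond order of 0.41 for C6-C3 at the transition state and a bond order of 0.41 for C6-C2. Around the ring I see a bond order of 1.32 for C2-C4 and a bond order of 1.36 for C7-C9. Beside them stand a bond order of 1.37 for C3-C7 and a bond order of 1.39 for C9-C4.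

How far have the two main bonds come? C6-C3 has covered 42% of the way to its product bond order, and C6-C2 has covered 56% of the way to its product bond order. The two forming and breaking bonds have made 49% of their change in bond order on average. Now the place of the saddle point on the path: the blind forecast that the transition state would be central holds: the saddle point is central. C6-C3 at the transition state, 1.93 Å, and C6-C2, 1.94 Å, are about the same. Along the path the bonds change in one stage.

That leaves the energy. Energies are given in free energy (harmonic, 1 M) at ωB97M-V/def2-TZVP//B3LYP-D3(BJ)/def2-SVP in the gas phase, unless something else is named, and a barrier is counted from the reactant at its lowest located minimum. Between the two ends of the step I get a -2.9 kcal/mol reaction energy in free energy (harmonic, 1 M) between the separate, relaxed molecules of the two sides at ωB97M-V/def2-TZVP//B3LYP-D3(BJ)/def2-SVP in the gas phase.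

Does a continuum medium move the climb? Going from the gas phase to the SMD (solvation model based on density) continuum model of acetonitrile at B3LYP-D3(BJ)/def2-SVP, in electronic energy, moves the barrier, counted from the reactant at its lowest located minimum, by 0.7 kcal/mol, which counts as about the same. Going from the gas phase to the SMD (solvation model based on density) continuum model of toluene at B3LYP-D3(BJ)/def2-SVP, in electronic energy, moves the barrier, counted from the reactant at its lowest located minimum, by 0.4 kcal/mol, which counts as about the same.

Now the climb itself. Keeping the structures of the saddle point and of the minima on both sides as B3LYP-D3(BJ)/def2-SVP gave them, the barrier in free energy (harmonic, 1 M) above the reactant at its lowest located minimum in the gas phase is 19.0 kcal/mol at B3LYP-D3(BJ)/def2-SVP, 18.9 kcal/mol at B3LYP/6-31G(d), 17.5 kcal/mol at PBE0-D3(BJ)/def2-SVP, 17.7 kcal/mol at PBE0-D3(BJ)/def2-TZVP and 21.5 kcal/mol at ωB97M-V/def2-TZVP. The blind forecast of 20.0 kcal/mol for the barrier in free energy (harmonic, 1 M) above the reactant at its lowest located minimum at ωB97M-V/def2-TZVP//B3LYP-D3(BJ)/def2-SVP in the gas phase was 1.5 kcal/mol too low, which counts as a hit.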